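`CC(C)(c1cccc(Cl)c1)[C:1]#[CH:5].C[S:4][OH:2]>>CC(C)(c1cccc(Cl)c1)/[CH:1]=[CH:5]/[S@:4](C)=[O:2]`

`CC(C)(C(F)(F)F)[C:1]#[CH:5].C[S:4][OH:2]>>CC(C)(C(F)(F)F)/[CH:1]=[CH:5]/[S@:4](C)=[O:2]`

The two reactions drawn here belong to one class: read from left to right, each is a syn addition of a sulfenic acid to an alkyne over five centres, giving the vinyl sulfoxide.

In the 3-chlorophenyl member and the trifluoromethyl member alike, the partner is the same sulfenic acid, in which S4 carries a methyl group and the hydroxyl group O2-H2. The alkyne is terminal in each: C5 bears a hydrogen, C1 bears a quaternary carbon, and C1-C5 is drawn as a triple bond. That quaternary carbon carries two methyl groups in each member. The bond changes are shared as well, with two bonds forming and one breaking. H2 passes from O2 to C1: O2-H2 breaks and C1-H2 forms. In the same step, C5-S4 forms. C1-C5 is drawn double in the product, and O2 stays on S4, now drawn with a double bond to sulfur. The one group that differs is the third substituent on the quaternary carbon: a benzene ring with chlorine meta to the point of attachment in the 3-chlorophenyl member, and a trifluoromethyl group in the trifluoromethyl member. This group stands on neither C1 nor C5. Its carrier, the quaternary carbon, is bonded directly to C1, the atom that takes up H2, and lies two bonds from C5. Each product is a vinyl sulfoxide: S4, a stereocentre as drawn, carries the methyl group, O2 and C5, and the sulfinyl group on C5 stands trans to the quaternary carbon on C1 across the double bond.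

Both kinds of energy are computed on one set of geometries, optimised at B3LYP-D3(BJ)/def2-SVP, with the harmonic frequencies from there; the numbers compared are barriers at B3LYP-D3(BJ)/def2-SVP in the gas phase; a barrier means, for both members, the height above the separated molecules; a gap is called only where it is larger than 1.0 kcal/mol; to get the zero-point-corrected energy, the harmonic vibrations' zero-point energy is added to the electronic energy.

In electronic energy one finds a barrier of 8.5 kcal/mol for the 3-chlorophenyl member and of 7.3 kcal/mol for the trifluoromethyl member; between the two lies a gap of 1.2 kcal/mol, the trifluoromethyl member being the lower.

The 3-chlorophenyl member's barrier stands at 7.2 kcal/mol and the trifluoromethyl member's at 6.1 kcal/mol in the zero-point-corrected energy, a gap of 1.1 kcal/mol with the trifluoromethyl member as the lower.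

The barriers move by -1.3 kcal/mol for the 3-chlorophenyl member and by -1.2 kcal/mol for the trifluoromethyl member between electronic energy and the zero-point-corrected energy; with its sign, as the trifluoromethyl member's barrier less the 3-chlorophenyl member's, the gap reads -1.2 kcal/mol and then -1.1 kcal/mol: a move of 0.1 kcal/mol.

For the 270 pairs counted in this class, which 194 reactions make up, a single barrier moves by a median of 1.3 kcal/mol, the gap of a pair by a median of 0.2 kcal/mol, signs left aside; eight of ten gaps stay within 0.4 kcal/mol; of the 116 pairs whose gap is called in electronic energy, the order in the zero-point-corrected energy is the same in 110, the reverse in none and too close to call in 6; this pair is one of those counted.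

As for a further pair of this class, take the gap in electronic energy as the estimate of the gap in the zero-point-corrected energy, usually to within 0.4 kcal/mol; the barriers themselves move at least twice as far: 1.3 kcal/mol in the median against 0.2 kcal/mol; none of these numbers says how accurate the harmonic treatment is.

This pair's own move of the gap, 0.1 kcal/mol, lies within the 0.4 kcal/mol that covers eight cases of ten; the trifluoromethyl member has the lower barrier in electronic energy and in the zero-point-corrected energy alike: the order holds.

How often such an estimate holds was counted on some computed cases of the class; for further cases it may hold less often.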